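In the reaction `C[C:8]([CH:9]=[CH2:1])=[CH2:4].c1ccc([CH:5]=[S:7])cc1>>C[C:8]1=[CH:9][CH2:1][S:7][C@H:5](c2ccccc2)[CH2:4]1`, a methyl group sits on C8, an inner carbon of the diene and the direct neighbour of the methylene end C4, and the other inner carbon, C9, carries one hydrogen and neighbours the methylene end C1. On the partner, C5 carries a phenyl group and one hydrogen. The step drawn here, read from left to right, is a hetero-Diels-Alder reaction of a diene with a thiocarbonyl compound. The left side holds two molecules: isoprene, with its double bonds between C4 and C8 and between C9 and C1, and thiobenzaldehyde, with its double bond between C5 and S7. The right side holds one molecule, a six-membered ring of five carbons and one sulfur, running S7, C1, C9, C8, C4, C5. Two bonds form: C4-C5 joins one methylene end to the phenyl-bearing carbon, and C1-S7 joins the other methylene end to sulfur. No pair of bonded atoms comes apart. C4-C8 drops to a single bond, C9-C1 drops to a single bond, and C5-S7 drops to a single bond, whereas C8-C9 rises to a double bond. In the product, S7 has C1 and C5 as its neighbours, and C5 is a stereocentre, drawn as one configuration. By reaction energy is meant the difference between the separate, relaxed molecules of the two sides; the comparison is of electronic energies in the gas phase; both levels are run on one set of geometries, from B3LYP-D3(BJ)/def2-SVP. For this step the calculation gives a reaction energy of -28.0 kcal/mol at B3LYP/def2-SVP and of -36.1 kcal/mol at B3LYP-D3(BJ)/def2-SVP, a shift of -8.1 kcal/mol. In this class, with 160 steps counted, the median shift is -11.5 kcal/mol and eight of ten fall between -14.2 kcal/mol and -7.9 kcal/mol; this step is among those counted and lies inside that span. Given a further step of the class, its reaction energy at B3LYP/def2-SVP less 11.5 kcal/mol stands for the one at B3LYP-D3(BJ)/def2-SVP, usually to within 3.6 kcal/mol (how far that span reaches from its median); the margin is on the shift between the two levels alone, not on how accurate either level is. For this step the rule yields -28.0 kcal/mol less 11.5 kcal/mol, that is -39.5 kcal/mol, where B3LYP-D3(BJ)/def2-SVP gives -36.1 kcal/mol, 3.4 kcal/mol away, inside the margin; taken over unchanged, the value at B3LYP/def2-SVP would lie 8.1 kcal/mol from the one at B3LYP-D3(BJ)/def2-SVP.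

How often such an estimate holds was counted on some computed cases of the class; for further cases it may hold less often.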